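In the step `CO[B:9](OC)[CH2:5]/[CH:7]=[CH:6]/Cl.FC(F)[CH:1]=[O:2]>>CO[B:9](OC)[O:2][C@@H:1](C(F)F)[C@@H:6](Cl)[CH:7]=[CH2:5]`, a chlorine sits on C6, an alkene carbon of the boron compound, and a difluoromethyl group sits on C1, the carbonyl carbon of the aldehyde, while two methoxy groups sit on the boron B9, which is bonded to C5.

The step drawn here, read from left to right, is an allylboration of an aldehyde.

The left side holds two molecules. In the boron compound `CO[B:9]([CH2:5]/[CH:7]=[CH:6]/Cl)OC`, the methylene carbon C5 is joined to C7, and a double bond links C7 to C6, with C5 and the chlorine drawn trans across it. The aldehyde `[O:2]=[CH:1]C(F)F` has its carbonyl group between C1 and O2. The right side holds one molecule, `[CH2:5]=[CH:7][C@H:6](Cl)[C@@H:1]([O:2][B:9](OC)OC)C(F)F`, which contains every non-hydrogen atom of both reactants. C6-C1 forms, joining the two carbon chains. B9-O2 forms, placing boron on the former carbonyl oxygen. C5-B9 breaks, leaving C5 free of boron. C6-C7 drops to a single bond, C7-C5 rises to a double bond, and O2-C1 drops to a single bond. C5 is now the methylene end of a vinyl group on C6. In the product, B9 is bonded to three oxygen atoms and to no carbon. C1 and C6 each carry four different substituents on the product side, and both are drawn with a defined configuration.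

Everything here is at B3LYP-D3(BJ)/def2-SVP in the gas phase, the geometries and harmonic frequencies too; throughout this class two molecules become one; the two reaction energies told here are taken between the separate, relaxed molecules of the two sides, as the product side's energy less the reactant side's. This step has an electronic reaction energy of -53.5 kcal/mol; with zero-point energy it stands at -49.9 kcal/mol: a correction of +3.6 kcal/mol. Zero-point energy is what vibrations hold even at absolute zero; one molecule made from two has more vibrations than the two had together. Taking every class together, over 22,029 computed steps in which two molecules become one, none larger than 28 non-hydrogen atoms, around a median of +4.5 kcal/mol, four in five of the corrections lie from +3.4 kcal/mol to +5.6 kcal/mol; without a class to go by, the estimate is the electronic reaction energy plus 4.5 kcal/mol, give or take 1.1 kcal/mol. That count is mostly of cycloadditions, though, and a whole class of any kind can lie outside its margin. Narrowed to this class (98 counted steps) the median correction is +4.0 kcal/mol and four in five fall between +3.3 kcal/mol and +4.6 kcal/mol; the step told here stands inside that range. On a further step of the class the estimate of the reaction energy with zero-point energy is its electronic reaction energy plus 4.0 kcal/mol, give or take 0.7 kcal/mol, that range's farthest reach from its median; what the margin covers is the correction's spread, not the error of a reaction energy. Worked on this step, the rule by the count of molecules gives -49.0 kcal/mol; computed: -49.9 kcal/mol; 0.9 kcal/mol apart, inside the count's margin of 1.1 kcal/mol. With the class's median instead, -53.5 kcal/mol plus 4.0 kcal/mol makes -49.5 kcal/mol, 0.4 kcal/mol away from the computed -49.9 kcal/mol, inside the class's margin of 0.7 kcal/mol; here the class's rule comes nearer.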